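`C[c:6]1[n:9][nH][c:3](O)[cH:8]1`

Which bonds have to be made and broken among C3, C8, C6 and N9 in `C[c:6]1[n:9][nH][c:3](O)[cH:8]1>>C[C:6]1=[CH:8][C:3]2(O)N[N:9]12`, and how far does the barrier of this step depend on the kind of calculation behind it?

In this step, as in every member of its class, a carbon-nitrogen bond forms, an aromatic carbon-carbon bond becomes a double bond, an aromatic carbon-carbon bond becomes a single bond, two aromatic carbon-nitrogen bonds become single bonds and an aromatic nitrogen-nitrogen bond becomes a single bond; the members are steps that start from one molecule, all from two public data sets and recomputed here.

The sorting looks at the changing bonds and at which of them share an atom, at nothing beyond in the molecule; the members hold up to 10 non-hydrogen atoms.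

Let us take the drawing slowly, one molecule at a time. The reactant is a neutral pyrazole, a five-membered ring that runs C3, C8, C6, N9 and then a nitrogen that bears a hydrogen and closes back onto C3. C3 carries the hydroxy group, C6 carries the methyl group, C8 has one hydrogen, and N9 has none. C3 and N9 are not neighbours in this ring: the hydrogen-bearing nitrogen stands between them on one side, and C8 and C6 on the other.

Now the changes. The one new bond is C3-N9, which forms across the ring. C3-C8 drops to a single bond. C6-C8 rises to a double bond. C6-N9 drops to a single bond. The drawing shows no bond that breaks.

What is new in the product is a fused pair of rings sharing C3-N9: a three-membered ring of C3, N9 and the hydrogen-bearing nitrogen, and a four-membered ring of C3, C8, C6 and N9. C3 now bears four single bonds, and N9 is bonded to three ring atoms.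

Geometries from B3LYP-D3(BJ)/def2-SVP; on them electronic energies in the gas phase, barriers from the minimum at the reactant end of the path.

-1.8 kcal/mol: by so much this step's barrier moves from M06-2X/def2-TZVP, 90.0 kcal/mol, to ωB97M-V/def2-TZVP, 88.2 kcal/mol.

In its class, 55 steps computed alike, the same change comes to -2.1 kcal/mol in the median and to between -2.4 kcal/mol and -1.7 kcal/mol in eight of ten: this step lies inside that span.

The barrier at ωB97M-V/def2-TZVP of a next step computed alike is estimated by its barrier at M06-2X/def2-TZVP with the class's median added, give or take 0.4 kcal/mol: the sum lay that near in eight of ten or more of the steps counted.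

With nothing added this step's barriers at M06-2X/def2-TZVP and at ωB97M-V/def2-TZVP lie 1.8 kcal/mol apart; adding the median gives 87.9 kcal/mol and leaves 0.3 kcal/mol: within the allowance.

The 55 steps counted include this step.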